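`O=C(C(F)(F)F)/[CH:6]=[S+:7]/[O-:1].CC(=O)OCC[C:8]#[CH:4]`

Five atoms make up the ring in which the bonds change at the transition state, O1, S7 and C6 from the sulfine and C4 and C8 from the alkyne, and the reaction as drawn shows them: `O=C(C(F)(F)F)/[CH:6]=[S+:7]/[O-:1].CC(=O)OCC[C:8]#[CH:4]>>CC(=O)OCC[C:8]1=[CH:4][C@@H:6](C(=O)C(F)(F)F)[S:7][O:1]1`. C6 carries the trifluoroacetyl group and one hydrogen; C4 is the alkyne end with its hydrogen, and C8 carries the chain that ends in the acetate ester. Two bonds form, C6-C4 and O1-C8. C6-S7 drops to a single bond, and C4-C8 drops to a double bond. The new ring in the product holds C8, C4, C6, S7 and O1. The step drawn here, read from left to right, is a 1,3-dipolar cycloaddition of a sulfine (a thiocarbonyl oxide) to an alkyne. This sulfine has two forms, and this step starts from the one with the larger group on carbon across from the oxygen; its barrier and reaction energy count from that form alone.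

How high is the climb for this step, and what does that figure refer to? One saddle point can be quoted as several numbers, so which kind of energy is meant, and from which starting point is it counted?

Throughout, unless something else is named, barriers are counted from the separated molecules and given in electronic energy, in the gas phase, at ωB97M-V/def2-TZVP//B3LYP-D3(BJ)/def2-SVP. On that footing, the calculation gives a barrier of 19.6 kcal/mol in electronic energy above the separated molecules at ωB97M-V/def2-TZVP//B3LYP-D3(BJ)/def2-SVP in the gas phase. The vibrations enter next, and the step shows a barrier of 20.8 kcal/mol in electronic energy with zero-point energy above the separated molecules at ωB97M-V/def2-TZVP//B3LYP-D3(BJ)/def2-SVP in the gas phase. Moving on to heat content, the same saddle point stands at a barrier of 20.1 kcal/mol in enthalpy above the separated molecules at ωB97M-V/def2-TZVP//B3LYP-D3(BJ)/def2-SVP in the gas phase.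

The figure a chemist relates to the rate at a given temperature is the gap between the transition state and the starting point with both heat and disorder counted. For this step the calculation has a barrier of 34.4 kcal/mol in free energy (harmonic, 1 atm) above the separated molecules at ωB97M-V/def2-TZVP//B3LYP-D3(BJ)/def2-SVP in the gas phase. Changing the treatment of the low modes gives a barrier of 35.5 kcal/mol in free energy (low modes after Grimme, 1 atm) above the separated molecules at ωB97M-V/def2-TZVP//B3LYP-D3(BJ)/def2-SVP in the gas phase. Changing the standard state gives a barrier of 32.5 kcal/mol in free energy (harmonic, 1 M) above the separated molecules at ωB97M-V/def2-TZVP//B3LYP-D3(BJ)/def2-SVP in the gas phase, and with both changes the step has a barrier of 33.6 kcal/mol in free energy (low modes after Grimme, 1 M) above the separated molecules at ωB97M-V/def2-TZVP//B3LYP-D3(BJ)/def2-SVP in the gas phase.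

From where should the count start? The two partners also form a complex, and the count can begin there. From that complex, the calculation puts the step at a barrier of 28.1 kcal/mol in electronic energy above the complex of the two partners at ωB97M-V/def2-TZVP//B3LYP-D3(BJ)/def2-SVP in the gas phase. The free energy from the same start is a barrier of 30.1 kcal/mol in free energy (harmonic, 1 M) above the complex of the two partners at ωB97M-V/def2-TZVP//B3LYP-D3(BJ)/def2-SVP in the gas phase. Counted from the complex of the two partners the barrier in electronic energy at B3LYP-D3(BJ)/def2-SVP in the gas phase is 13.9 kcal/mol higher than counted from the separated molecules. One caution: in a basis of this size each partner borrows the other's basis functions once the two are close, which lowers the complex and the transition state by a few kcal/mol against the separated molecules (basis-set superposition).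

Where does the step lead? The step shows a -45.5 kcal/mol reaction energy in electronic energy between the minima at the two ends of the path at ωB97M-V/def2-TZVP//B3LYP-D3(BJ)/def2-SVP in the gas phase. The path has a -50.8 kcal/mol reaction energy in electronic energy between the minima at the two ends of the path at B3LYP-D3(BJ)/def2-SVP in the gas phase.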